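`C[C:5]1(C)[N:2]=[N:6][C:7](CC(F)F)(CC(F)F)[S:9]1`

The bonds to be broken are C5-N2 and N6-C7, in the reaction as drawn: `C[C:5]1(C)[N:2]=[N:6][C:7](CC(F)F)(CC(F)F)[S:9]1>>C[C:5](C)=[S+:9][C-:7](CC(F)F)CC(F)F.[N:2]#[N:6]`. The step drawn here, read from left to right, is a loss of dinitrogen from a 2,5-dihydro-1,3,4-thiadiazole to a reactive thiocarbonyl ylide, which goes on to a thiirane in the Barton-Kellogg olefination. The reactant is a five-membered ring of two carbons, two nitrogens and one sulfur, and it carries no formal charge. Around the ring, C5 is bonded to N2 and to S9, N2 is double-bonded to N6, N6 is single-bonded to C7, and C7 is bonded to S9. C5 carries two methyl groups. C7 carries two difluoroethyl groups, each joined through its methylene carbon and ending in a carbon with two fluorine atoms and one hydrogen. Neither ring carbon bears a hydrogen. On the product side stand two separate molecules. The ring opens, and the two nitrogens leave as one molecule, dinitrogen, in which N2-N6 rises to a triple bond. The other molecule is an open chain with S9 in its middle, between C5 and C7. In this chain, C5-S9 rises to a double bond. S9 bears a formal positive charge and C7 a formal negative charge, and the molecule is neutral overall. C7 has three neighbours, S9 and the two methylene carbons. C5 also has three neighbours, S9 and the two methyl carbons. No pair of atoms that stands unbonded in the reactant is bonded on the product side. The comparison is of electronic energies in the gas phase; by reaction energy is meant the difference between the separate, relaxed molecules of the two sides; one set of geometries, optimised at B3LYP-D3(BJ)/def2-SVP, serves both levels. This step's reaction energy reads 8.5 kcal/mol at M06-2X/def2-TZVP and 11.8 kcal/mol at ωB97M-V/def2-TZVP: a shift of +3.3 kcal/mol. Among the 31 steps counted for this class, the shift has a median of +3.5 kcal/mol, eight of ten from +2.2 kcal/mol to +4.1 kcal/mol; this step, one of those counted, lies inside that span. With a further step of this class in hand, the class's rule gives that step's reaction energy at ωB97M-V/def2-TZVP as the one at M06-2X/def2-TZVP plus 3.5 kcal/mol, allowing 1.3 kcal/mol, as far as that span reaches from the median; such a margin covers the move from one level to the other and says nothing of the error left at the second. Applied to this step, the rule turns 8.5 kcal/mol into 12.0 kcal/mol (plus 3.5 kcal/mol), against 11.8 kcal/mol at ωB97M-V/def2-TZVP; the difference, 0.2 kcal/mol, is inside the margin.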